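How close can somebody get to the barrier and the transition state of this step from the drawn structures alone?

Let us begin with what the forecaster could see, and what it could not. It had the structures, the bonds that change, the level of theory, the medium and the question. It had no energy, no length and no bond order from the calculation. Everything it said about those had to be reasoned from the drawing, so the drawing is our starting point as well: `Clc1ccccc1[C:9]#[N+:6][O-:4].[CH:3]#[CH:5]>>Clc1ccccc1-[c:9]1[n:6][o:4][cH:5][cH:3]1`. The step drawn here, read from left to right, is a 1,3-dipolar cycloaddition of a nitrile oxide to an alkyne. Partner A is `[O-:4][N+:6]#[C:9]c1ccccc1Cl`, which bears O4, N6 and C9, and partner B is `[CH:3]#[CH:5]`, which bears C3 and C5.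

Read the drawing slowly, from left to right. C9 carries an aromatic ring with a chlorine on the ring carbon next to the point of attachment. C9 is triple-bonded to N6, which has a formal plus charge, and N6 is joined to O4, which has a formal minus charge. The second molecule has two carbons, C3 and C5, joined by a triple bond, and each has one hydrogen. On the right, those five atoms stand in one ring: going round, C9, N6, O4, C5 and C3. Two bonds form, C9-C3 and O4-C5.

Now the reasoning. The forecaster reasoned that both new bonds would form in one concerted step. The forecaster reasoned that C9-C3 should be the shorter of the two forming bonds at the transition state. It thought C9 the more nucleophilic and polarizable end toward partner B, but it was mistaken about the nucleophilic end, which in a nitrile oxide is the oxygen. The forecaster argued that O4 would bond at longer range because it bore the negative charge. That should give a mildly asynchronous transition state. For the height of the barrier, the forecaster reasoned that the main cost would be bending the two linear partners toward the ring. It judged partner B a plain alkyne that would bring no special help. It assumed that the chlorophenyl group would push the barrier up slightly. The forecaster reasoned that a strongly exothermic step should reach its transition state early. Both partners should then still be far from their product geometry.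

Now we can go through the calculation, one item at a time, beginning with the two forming bonds.

For the carbon-carbon bond, the optimised structure has C9-C3 at 2.20 Å at the transition state. The forecast of 2.20 Å for C9-C3 was exactly right, which counts as a hit.

Turning to the carbon-oxygen bond, the saddle point has O4-C5 at 2.33 Å. The forecast of 2.40 Å for O4-C5 was 0.07 Å too long, which counts as a hit.

The product ring gives the scale for those two distances: it has C9-C3 at 1.44 Å at the product end of the path and O4-C5 at 1.34 Å.

How far have the bonds come by the saddle point? A second measure helps here. For this measure, bond orders are Wiberg bond orders in the IAO basis and charges are IAO charges, at B3LYP-D3(BJ)/def2-SVP. The two new links show C9-C3 with a bond order of 0.28 at the transition state and O4-C5 with a bond order of 0.21. Among the bonds already present stand N6-O4 with a bond order of 1.44, C9-N6 with a bond order of 2.07 and C3-C5 with a bond order of 2.68. Measured against the whole path, C9-C3 stands at 23% of its change in bond order, and O4-C5 stands at 17% of its change in bond order. On average the two forming bonds stand at 20% of their change in bond order. The blind forecast that the transition state would be early holds: the saddle point is early.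

That leaves the energies, and one convention covers them. It is this: the setting, unless another is named: electronic energy, ωB97M-V/def2-TZVP//B3LYP-D3(BJ)/def2-SVP, the gas phase, with a barrier measured from the separated molecules. For the whole step, the calculation gives a -84.4 kcal/mol reaction energy at ωB97M-V/def2-TZVP//B3LYP-D3(BJ)/def2-SVP in the gas phase, in electronic energy, between the separate, relaxed molecules of the two sides.

Where does the cost of the climb sit? At the saddle point the two partners can be weighed apart: the electronic distortion energy of partner A at B3LYP-D3(BJ)/def2-SVP in the gas phase, 17.2 kcal/mol, is larger than that of partner B, 4.8 kcal/mol. The 17.2 kcal/mol of electronic energy to distort partner A, the 4.8 kcal/mol of electronic energy to distort partner B and the electronic interaction energy of -11.2 kcal/mol between them add up to the barrier of 10.8 kcal/mol in electronic energy above the separated molecules at B3LYP-D3(BJ)/def2-SVP in the gas phase.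

Does the surrounding medium change the climb? Here are two of the continuum treatments. At B3LYP-D3(BJ)/def2-SVP, in electronic energy, a conductor-like polarizable continuum model of acetonitrile in place of the gas phase raises the barrier, counted from the separated molecules, by 1.6 kcal/mol. At B3LYP-D3(BJ)/def2-SVP, in electronic energy, the SMD (solvation model based on density) continuum model of toluene in place of the gas phase moves the barrier, counted from the separated molecules, by 0.8 kcal/mol: the two values count as about the same.

Finally, the barrier itself, followed across the functionals and basis sets. Keeping the structures of the saddle point and of the minima on both sides as B3LYP-D3(BJ)/def2-SVP gave them, the barrier in electronic energy above the separated molecules in the gas phase is 10.8 kcal/mol at B3LYP-D3(BJ)/def2-SVP, 8.7 kcal/mol at B3LYP-D3(BJ)/6-31G(d), 15.9 kcal/mol at ωB97X-D/6-311+G(d,p), 16.8 kcal/mol at ωB97X-D/def2-TZVP and 14.8 kcal/mol at ωB97M-V/def2-TZVP. The blind forecast of 15.0 kcal/mol for the barrier in electronic energy above the separated molecules at ωB97M-V/def2-TZVP//B3LYP-D3(BJ)/def2-SVP in the gas phase was 0.2 kcal/mol too high, which counts as a hit.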